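Which bonds change in the step `C[CH:4]=[C:1]=O.C[CH:9]=[C:7]=O>>C[C@H:4]1[C:1](=O)[C@H:9](C)[C:7]1=O`, and what correction does its reaction energy take?

The step drawn here, read from left to right, is a [2+2] cycloaddition of two ketenes to a cyclobutane-1,3-dione.

Two bonds have to be made, C4-C7 and C1-C9, and C4-C1 and C9-C7 each drop to a single bond. No bond is broken outright: what is gone from the product side is the two carbon-carbon double bonds of the ketenes. The reactants are two molecules of one compound, drawn with different labels as `C[CH:4]=[C:1]=O` and `C[CH:9]=[C:7]=O`. C4, which bears a methyl group and a hydrogen, forms its new bond to C7, which bears the oxygen of the partner. C9, which likewise bears a methyl group and a hydrogen, forms its new bond to C1, the oxygen-bearing carbon of the other molecule. The single product is `C[C@H:4]1[C:1](=O)[C@H:9](C)[C:7]1=O`, a four-membered ring of carbon atoms with its two carbonyl groups on opposite corners. The drawing gives C4 and C9 each a defined configuration.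

The class is one in which two molecules become one; the two reaction energies told here are taken between the separate, relaxed molecules of the two sides, as the product side's energy less the reactant side's; the level is B3LYP-D3(BJ)/def2-SVP in the gas phase, for geometries and harmonic frequencies too. For this step the calculation gives a reaction energy of -29.5 kcal/mol in electronic energy and of -25.8 kcal/mol with zero-point energy: its correction is +3.7 kcal/mol. The correction is a change in zero-point energy, the energy that every vibration keeps even at absolute zero: two molecules end as one, so free motion has turned into further vibrations, and the product side holds more zero-point energy. Taking every class together, over 22,029 computed steps in which two molecules become one, none larger than 28 non-hydrogen atoms, +4.5 kcal/mol is the median correction, and from +3.4 kcal/mol to +5.6 kcal/mol lie four in five; without a class to go by, the estimate is the electronic reaction energy plus 4.5 kcal/mol, give or take 1.1 kcal/mol. That count is mostly of cycloadditions, though, and a whole class of any kind can lie outside its margin. Narrowed to this class (52 counted steps) the median correction is +3.4 kcal/mol and four in five fall between +3.2 kcal/mol and +3.7 kcal/mol; the step told here stands at the upper end of that range. On a further step of the class the estimate of the reaction energy with zero-point energy is its electronic reaction energy plus 3.4 kcal/mol, give or take 0.3 kcal/mol, as far as that range reaches from the median; neither margin says how accurate a reaction energy is at this level: each measures the spread of the correction. The coarser rule, worked on this step, gives -25.0 kcal/mol where the calculation has -25.8 kcal/mol: 0.8 kcal/mol apart, inside the coarser rule's margin of 1.1 kcal/mol. The class's rule on this step: -29.5 kcal/mol plus 3.4 kcal/mol gives -26.1 kcal/mol, 0.3 kcal/mol from the computed -25.8 kcal/mol, inside the class's margin of 0.3 kcal/mol; of the two the class's rule lands nearer.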